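Notes for later, on one saddle point and the many numbers it carries. In the alkene `[CH2:8]=[CH:5]C1CC1`, C5 carries the cyclopropyl group and one hydrogen, and C8 is a methylene end. The other partner, `[N-:4]=[N+:1]=[O:7]`, is a chain of three atoms with N1 in the middle, N4 at one end and O7 at the other, and it bears no substituents. The reaction as drawn is `[N-:4]=[N+:1]=[O:7].C1CC1[CH:5]=[CH2:8]>>C1CC1[C@@H:5]1[N:4]=[N:1][O:7][CH2:8]1`.

The step drawn here, read from left to right, is a 1,3-dipolar cycloaddition of nitrous oxide to an alkene.

Reading the labels across the arrow, N4 ends up on C5, the carbon with the cyclopropyl group, and O7 ends up on C8. So two bonds form, N4-C5 and O7-C8, and a ring of five atoms closes through C5, N4, N1, O7 and C8. In the same step, C8-C5 drops to a single bond and O7-N1 drops to a single bond.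

How high is the barrier to all this? And what does "the barrier" mean here: how far does the number move with the kind of energy, with the level and with the medium?

First the convention for these notes: unless something else is named, barriers are counted from the separated molecules and given in electronic energy, in the gas phase, at ωB97M-V/def2-TZVP//B3LYP-D3(BJ)/def2-SVP. On that footing the calculation gives a barrier that comes to 29.7 kcal/mol in electronic energy above the separated molecules at ωB97M-V/def2-TZVP//B3LYP-D3(BJ)/def2-SVP in the gas phase.

Now the kinds of energy, one at a time. Zero-point energy is the first correction, and with it the step has a barrier that comes to 30.8 kcal/mol in electronic energy with zero-point energy above the separated molecules at ωB97M-V/def2-TZVP//B3LYP-D3(BJ)/def2-SVP in the gas phase. Enthalpy brings a barrier that comes to 29.9 kcal/mol in enthalpy above the separated molecules at ωB97M-V/def2-TZVP//B3LYP-D3(BJ)/def2-SVP in the gas phase. Free energy comes next, with a barrier that comes to 41.4 kcal/mol in free energy (harmonic, 1 atm) above the separated molecules at ωB97M-V/def2-TZVP//B3LYP-D3(BJ)/def2-SVP in the gas phase.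

The soft vibrations can be handled differently. Low modes after Grimme means that each vibration's entropy lies between that of a harmonic oscillator and that of a free rotor, the softer the vibration the closer to the rotor, while zero-point energy and enthalpy stay harmonic. That treatment gives a barrier that comes to 41.7 kcal/mol in free energy (low modes after Grimme, 1 atm) above the separated molecules at ωB97M-V/def2-TZVP//B3LYP-D3(BJ)/def2-SVP in the gas phase.

The standard state is the last choice of this kind. The harmonic treatment then has a barrier that comes to 39.5 kcal/mol in free energy (harmonic, 1 M) above the separated molecules at ωB97M-V/def2-TZVP//B3LYP-D3(BJ)/def2-SVP in the gas phase, and the Grimme treatment has a barrier that comes to 39.8 kcal/mol in free energy (low modes after Grimme, 1 M) above the separated molecules at ωB97M-V/def2-TZVP//B3LYP-D3(BJ)/def2-SVP in the gas phase.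

Next, the same geometries at other levels. The barrier in electronic energy above the separated molecules in the gas phase, always with the saddle point and the minima on both sides as optimised at B3LYP-D3(BJ)/def2-SVP, comes to 24.8 kcal/mol at B3LYP-D3(BJ)/def2-SVP, 26.7 kcal/mol at B3LYP/6-31G(d), 29.0 kcal/mol at M06-2X/6-311+G(d,p), 26.9 kcal/mol at M06-2X/6-31G(d) and 29.7 kcal/mol at ωB97M-V/def2-TZVP. Written as shifts, with B3LYP-D3(BJ)/def2-SVP as the reference, B3LYP/6-31G(d)//B3LYP-D3(BJ)/def2-SVP gives a barrier, counted from the separated molecules, that is 1.9 kcal/mol higher, in electronic energy in the gas phase. Likewise, with B3LYP-D3(BJ)/def2-SVP as the reference, M06-2X/6-31G(d)//B3LYP-D3(BJ)/def2-SVP gives a barrier, counted from the separated molecules, that is 2.1 kcal/mol higher, in electronic energy in the gas phase. And with B3LYP-D3(BJ)/def2-SVP as the reference, M06-2X/6-311+G(d,p)//B3LYP-D3(BJ)/def2-SVP gives a barrier, counted from the separated molecules, that is 4.2 kcal/mol higher, in electronic energy in the gas phase.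

Last, the medium, with two solvents and two continuum treatments of each. For the first solvent, the barrier, counted from the separated molecules, moves by 0.1 kcal/mol on the way from the gas phase into a conductor-like polarizable continuum model of acetonitrile, at B3LYP-D3(BJ)/def2-SVP, in electronic energy: the two values count as about the same. Its second treatment is a separate case: the barrier, counted from the separated molecules, falls by 1.4 kcal/mol on the way from the gas phase into the SMD (solvation model based on density) continuum model of acetonitrile, at B3LYP-D3(BJ)/def2-SVP, in electronic energy. For the other solvent, the barrier, counted from the separated molecules, moves by 0.1 kcal/mol on the way from the gas phase into a conductor-like polarizable continuum model of toluene, at B3LYP-D3(BJ)/def2-SVP, in electronic energy: the two values count as about the same. Its second treatment comes out like this: the barrier, counted from the separated molecules, moves by 0.8 kcal/mol on the way from the gas phase into the SMD (solvation model based on density) continuum model of toluene, at B3LYP-D3(BJ)/def2-SVP, in electronic energy: the two values count as about the same.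

Where does the step lead, once the ring is closed? The step has a reaction energy of -8.0 kcal/mol in electronic energy between the minima at the two ends of the path at ωB97M-V/def2-TZVP//B3LYP-D3(BJ)/def2-SVP in the gas phase. It also shows a reaction energy of -2.3 kcal/mol in electronic energy between the minima at the two ends of the path at B3LYP-D3(BJ)/def2-SVP in the gas phase.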